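How does the allyl group on this boron get across to the carbon of the imine, and what does that cost?

Good question, so let us take it one piece of the structure at a time, beginning at the reactant end of the path, which is the left side of this reaction: `Fc1c(F)c(F)c(C[N+:5]([B-:6](F)(F)[CH2:8][CH:2]=[CH2:9])=[CH2:3])c(F)c1F>>Fc1c(F)c(F)c(C[N:5]([B:6](F)F)[CH2:3][CH2:9][CH:2]=[CH2:8])c(F)c1F`.

On that left side, B6 carries two fluorines, C8 of the allyl chain and N5. The chain runs from C8 through C2 to C9, and C9-C2 is its double bond. N5 carries a benzyl group whose ring bears five fluorines, and its double bond goes to C3, a methylene end. N5 has a formal plus charge and B6 a formal minus charge. C9 and C3 have no bond between them on this side.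

Now read across to the right side. C9-C3 forms and C8-B6 breaks. C9-C2 drops to a single bond, C2-C8 rises to a double bond, and N5-C3 drops to a single bond. The formal charges on N5 and B6 are gone. Note where the chain is tied: at C8 on the left side and at C9 on the right, with C8 now its terminal methylene. The benzyl group stays on N5, and the two fluorines stay on B6.

The step drawn here, read from left to right, is a transfer of the allyl group from boron to the imine carbon within the adduct of an allylborane with an imine, over a ring of six, giving an aminoborane.

Along the path the bonds change in one stage.

A word on the numbers. Energies are given in electronic energy at B3LYP-D3(BJ)/def2-SVP in the gas phase and a barrier is counted from the minimum at the reactant end of the path, unless something else is named. Also, the charges are IAO charges and the bond orders are of Wiberg's kind, in the IAO basis.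

Where on the path does the transition state lie? The transition state comes at 39% of the stretch of the path in which the bonds change. How high is it? The calculation gives a 4.7 kcal/mol barrier in electronic energy above the minimum at the reactant end of the path at B3LYP-D3(BJ)/def2-SVP in the gas phase. Beside it stands a 7.6 kcal/mol barrier in electronic energy above the minimum at the reactant end of the path at ωB97M-V/def2-TZVP//B3LYP-D3(BJ)/def2-SVP in the gas phase. How far have the bond changes come at that saddle point? Judged by how far the bond changes have come at the transition state, 34% on average (under 40% early, over 60% late), the transition state is early; the per cent of the stretch says where it lies on the way, which is another measure.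

The six atoms of the ring are B6, N5, C3, C9, C2 and C8, and at the transition state the calculation has them in a chair, lying roughly as in the chair form of cyclohexane.

Now look at C9-C3 and C8-B6 there: the point at 39% of the stretch of the path in which the bonds change has an electronic energy at B3LYP-D3(BJ)/def2-SVP in the gas phase of 4.7 kcal/mol above the minimum at the reactant end of the path, with 2.11 Å for C9-C3 (bond order 0.43), 1.80 Å for C8-B6 (0.60).

Stay with C9-C3 and C8-B6 for the next stop: the point at 100% of that stretch has an energy of -19.2 kcal/mol, with 1.56 Å for C9-C3 (bond order 0.96), 2.55 Å for C8-B6 (0.07).

The path goes on beyond the point at 100% of that stretch: the energy there is still 5.0 kcal/mol above the minimum at the product end of the path. The step as drawn has a -24.2 kcal/mol reaction energy in electronic energy between the minima at the two ends of the path at B3LYP-D3(BJ)/def2-SVP in the gas phase.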